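`Br[C:8]#[N+:6][O-:1].O=C1C=C(Br)C(=O)[CH:9]=[CH:4]1`

What happens to the bonds when this bromine-bearing nitrile oxide meets this bromoquinone?

Start with the groups on the drawing: one bromine stands on C8 of the nitrile oxide, a second stands on the quinone ring, and a carbonyl group stands next to each of C4 and C9 in `Br[C:8]#[N+:6][O-:1].O=C1C=C(Br)C(=O)[CH:9]=[CH:4]1>>O=C1C=C(Br)C(=O)[C@H:9]2[O:1][N:6]=[C:8](Br)[C@@H:4]12`.

As drawn, from left to right, this step is a 1,3-dipolar cycloaddition of a nitrile oxide to an alkene.

Take the two molecules one at a time. The nitrile oxide is a short chain: bromine on C8, a triple bond from C8 to N6, and a single bond from N6 to O1. N6 carries a formal positive charge and O1 a formal negative charge. The quinone is a six-membered ring with two carbonyl groups opposite each other and two carbon-carbon double bonds. One of those double bonds has bromine on one carbon and hydrogen on the other, and it stays as drawn in the product. The other double bond, C4-C9, is the alkene that reacts, and C4 and C9 each bear one hydrogen. The carbonyl carbon beside C9 is also bonded to the bromine-bearing ring carbon, while the carbonyl carbon beside C4 is also bonded to a ring carbon bearing hydrogen.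

Two bonds form. C8-C4 forms, joining the carbon end of the nitrile oxide to the quinone, and O1-C9 forms, joining its oxygen end. The C8-N6 triple bond drops to a double bond, and C4-C9 drops to a single bond. The product has a new five-membered ring of O1, N6, C8, C4 and C9, fused to the six-membered ring through C4-C9, and it carries no formal charges. In that ring, C8 bears bromine, and C4 and C9 each bear one hydrogen and are drawn as stereocentres.

B3LYP-D3(BJ)/def2-SVP for energies, geometries and harmonic frequencies alike, ideal gases at 298.15 K and 1 atm each; in this class two molecules meet at the saddle point, and barriers count from the separated molecules.

The Gibbs free energy of activation is the electronic barrier plus the changes in zero-point energy and thermal enthalpy, plus the entropy term, which is minus the temperature times the change in entropy.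

The barrier goes from 2.2 kcal/mol in electronic energy to 15.1 kcal/mol in free energy: by +12.9 kcal/mol.

The entropy term alone comes to +13.1 kcal/mol: at the saddle point two molecules move as one unit, and free motion has turned into vibration.

1,460 reactions of the class are counted: their median correction is +13.2 kcal/mol, and four of five run from +11.6 kcal/mol to +14.5 kcal/mol; here it lies inside that range.

For a further reaction of the class: its electronic barrier plus 13.2 kcal/mol, margin 1.6 kcal/mol: enough in at least four of five counted reactions.

Here: 15.4 kcal/mol by the sum, 15.1 kcal/mol by the calculation: 0.3 kcal/mol apart, inside the margin.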